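The forecaster could see two drawn structures, the list of bonds that change, and the method and medium asked for. It could see no energy, no length and no bond order from the calculation.

What do the structures show? The reactant is the open chain `C[C-:7]=[N+:3]=[C:9]=NC=O`. C7 bears a methyl group and a formal negative charge, N3 bears the formal positive charge, and C9 continues to a nitrogen that carries a formyl group. The product is `C[c:7]1/[c:9](=N\C=O)[n:3]1`, in which C7, N3 and C9 make up a three-membered ring. C9-C7 forms, and this is the only new bond as drawn.

How high did the climb look from there? The forecaster reasoned that the methyl group on the anionic carbon would make its electron pair readier to bond. It thought the formyl group would stabilise the open chain by conjugation, which should make the closure cost something extra. The forecaster argued that closure would remove the charge separation and that the ring product would keep its conjugation with the formyl group. It expected the chain to need much bending before the ends could meet, so a real barrier should remain.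

Where would the saddle point lie? The forecaster pictured the cost of bending as building up gradually. It expected the separation of the two carbons at the top to fall near the midpoint between its values in the open chain and in the ring. To the forecaster the transition state should therefore be central.

Now the calculation, beginning with the geometry. The optimised saddle point has a single imaginary frequency of 313i cm-1, and it shows C9-C7 at 2.00 Å at the transition state. On this distance, the forecast of 1.95 Å for C9-C7 came out 0.05 Å too short, which counts as a hit. When the ring is closed the calculation finds C9-C7 at 1.40 Å at the product end of the path.

How far has the bonding come at that point? A convention is needed here: bond orders are Wiberg bond orders in the IAO basis and charges are IAO charges, at B3LYP-D3(BJ)/def2-SVP. The two carbons share a bond order of 0.20 for C9-C7 at the transition state, and the neighbouring bond shows a bond order of 1.53 for C9-N3. Counted as progress, C9-C7 has made 3% of its change in bond order. Along the path the bonds change in one stage. Regarding the place of the saddle point on the path, the blind forecast that the transition state would be central does not hold: the transition state is early.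

What does the climb cost? For the energies, barriers are counted from the minimum at the reactant end of the path; unless something else is named they are given in electronic energy, in the gas phase, at M06-2X/def2-TZVP//B3LYP-D3(BJ)/def2-SVP. The closure releases energy, with a reaction energy of -29.7 kcal/mol in electronic energy between the minima at the two ends of the path at M06-2X/def2-TZVP//B3LYP-D3(BJ)/def2-SVP in the gas phase. Reaching the saddle point takes a barrier in electronic energy above the minimum at the reactant end of the path at M06-2X/def2-TZVP//B3LYP-D3(BJ)/def2-SVP in the gas phase that comes to 12.7 kcal/mol. The blind forecast of 15.0 kcal/mol for the barrier in electronic energy above the minimum at the reactant end of the path at M06-2X/def2-TZVP//B3LYP-D3(BJ)/def2-SVP in the gas phase came out 2.3 kcal/mol too high.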